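`Fc1ccccc1[C:3]1=[C:5](C(F)(F)F)[CH2:6][C:7](=[O:4])[CH2:2]1`

Look at the groups around the reacting atoms in this reaction, and you find an ortho-fluorophenyl group on C3, a trifluoromethyl group on C5 and a carbonyl oxygen, O4, on C7: `Fc1ccccc1[C:3]1=[C:5](C(F)(F)F)[CH2:6][C:7](=[O:4])[CH2:2]1>>[O+:4]#[C-:7].Fc1ccccc1[C:3](=[CH2:2])[C:5](C(F)(F)F)=[CH2:6]`.

The step drawn here, read from left to right, is a cheletropic loss of carbon monoxide from a cyclic ketone to a diene.

What is the ketone you start from? It is a five-membered ring of carbon atoms: walk round it and you meet C7, C2, C3, C5 and C6, and then C7 again. C7 is the carbonyl carbon, double-bonded to O4, and it is bonded to two methylene groups, C2 and C6. Each of those two carbons bears two hydrogens and has no other substituent. Between them stands the ring's one carbon-carbon double bond, C3-C5, and neither C3 nor C5 carries a hydrogen.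

Which bonds change? Two bonds break, C2-C7 and C6-C7, and both are bonds to the carbonyl carbon. That takes C7 out of the ring with O4 still on it, and C7-O4 rises to a triple bond in carbon monoxide, drawn with a formal positive charge on O4 and a formal negative charge on C7.

What is left of the ring? An open chain of four carbons: C2, C3, C5 and C6. C2-C3 and C5-C6 each rise to a double bond, C3-C5 drops to a single bond, and C2 and C6 are now methylene ends. The fluorophenyl group on C3 and the trifluoromethyl group on C5 stand on the two inner carbons of the new diene.

Barriers from the reactant at its lowest located minimum, in electronic energy, in the gas phase, on geometries optimised at B3LYP-D3(BJ)/def2-SVP.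

57.4 kcal/mol at B3LYP/def2-SVP, 55.6 kcal/mol at B3LYP-D3(BJ)/def2-SVP: this step's barrier moves by -1.8 kcal/mol between the two.

That move has a median of -1.1 kcal/mol in its class (378 steps computed alike) and runs from -1.8 kcal/mol to -0.6 kcal/mol in eight of ten: this step lies at the lower edge of that span.

In eight of ten or more of these steps the class's median, added to the barrier at B3LYP/def2-SVP, gave the barrier at B3LYP-D3(BJ)/def2-SVP to within 0.7 kcal/mol: on a next step of the class computed alike allow for that much.

Tried on this step: 56.3 kcal/mol expected, 55.6 kcal/mol found at B3LYP-D3(BJ)/def2-SVP: off by 0.7 kcal/mol, inside the allowance.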